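B: Which silicon-carbon bond changes first in `C[SiH2:8][CH2:9]/[CH:1]=[CH:4]/c1ccc(Cl)cc1>>C[SiH2:8][C@@H:4](c1ccc(Cl)cc1)[CH:1]=[CH2:9]`?

A: As drawn, from left to right, this step is a 1,3-silyl shift of an allylsilane.

B: Start with the drawing. What sits on the reacting atoms?

A: Si8 carries a methyl group and two hydrogens, and it starts on C9, a methylene carbon. C9 is joined to C1, and C1 and C4 share the double bond. C4 bears the chlorophenyl ring. In the product, Si8 stands on C4, and C9 is a terminal methylene end.

B: So silicon crosses from one end of a three-carbon chain to the other. Which bonds have to change?

A: Si8-C4 forms and Si8-C9 breaks. C9-C1 rises to a double bond, and C1-C4 drops to a single bond.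

B: How long are the two silicon-carbon bonds at the transition state?

A: The optimised structure has lengths of 2.36 Å for Si8-C4 and 2.44 Å for Si8-C9 at the transition state. For what comes next, by bond order is meant the Wiberg bond order in the IAO basis, by charge the IAO charge, at B3LYP-D3(BJ)/def2-SVP.

B: Then how far has each of the two bonds come at that point?

A: The structure has an Si8-C4 bond order of 0.24 at the transition state and an Si8-C9 bond order of 0.20. Si8-C4 has covered 27% of the way to its product bond order, and Si8-C9 has covered 80% of the way to its product bond order.

B: That brings back my opening question. What is the sequence along the path?

A: Along the path Si8-C9 changes before Si8-C4.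

B: Is the passage a single movement, or does it pause somewhere on the way?

A: Along the path the bonds change in one stage.

B: Where between reactant and product does the saddle point lie?

A: The saddle point is central, with a synchronicity of 0.50 at the transition state.

B: Silicon is in transit between two carbons. What happens to the charge on silicon and on the carbon receiving it?

A: Si8 starts with 0.80 e on Si8 at the reactant end of the path and then has 0.89 e on Si8 at the transition state. The receiving carbon starts with -0.15 e on C4 at the reactant end of the path and then has -0.26 e on C4 at the transition state.

B: Now the energies. How high is the climb, and where does the step end?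

A: Unless something else is named, an energy here is an electronic energy at ωB97M-V/def2-TZVP on geometries from B3LYP-D3(BJ)/def2-SVP in the gas phase, and a barrier is counted from the minimum at the reactant end of the path. The calculation gives a barrier of 46.2 kcal/mol in electronic energy above the minimum at the reactant end of the path at ωB97M-V/def2-TZVP//B3LYP-D3(BJ)/def2-SVP in the gas phase. The step ends with a reaction energy in electronic energy between the minima at the two ends of the path at ωB97M-V/def2-TZVP//B3LYP-D3(BJ)/def2-SVP in the gas phase that comes to 4.1 kcal/mol.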